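`O=[C:1]=[CH:7]F.CCOC[CH:9]=[O:6]>>CCOC[C@H:9]1[C@H:7](F)[C:1](=O)[O:6]1`

`O=[C:1]=[CH:7]Br.CCOC[CH:9]=[O:6]>>CCOC[C@H:9]1[C@H:7](Br)[C:1](=O)[O:6]1`

Each of the two reactions drawn here, read from left to right, is a [2+2] cycloaddition of a ketene with a carbonyl compound to a beta-lactone.

The fluoro member and the bromo member differ in one group, the halogen on C7: a fluorine atom in the fluoro member, a bromine atom in the bromo member. Nothing else in the two drawings changes. In each ketene, C1 is double-bonded to its oxygen and to C7, and C7 carries one hydrogen and the halogen. Both members take one aldehyde as partner, ethoxyacetaldehyde: an ethyl ether oxygen is joined through a methylene group to the carbonyl carbon C9, which carries one hydrogen and is double-bonded to O6. Two bonds form in each member, C7-C9 and C1-O6. As drawn, no bond breaks outright: C7-C1 drops to a single bond, and C9-O6 drops to a single bond. The halogen stands on a reacting atom: C7 is one end of the new C7-C9 bond. Each product is a beta-lactone, a four-membered ring of C1, C7, C9 and O6. In that ring, C1 is the carbonyl carbon, C7 bears the halogen, and C9 bears the ethoxymethyl side chain.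

The kind of energy and the medium stay the same throughout: electronic energy, in the gas phase; either member's barrier starts from the separated molecules; one set of geometries, from B3LYP-D3(BJ)/def2-SVP, serves both levels; no lower barrier is named where the two lie within 1.0 kcal/mol.

For the fluoro member the barrier at B3LYP-D3(BJ)/def2-SVP is 8.7 kcal/mol, for the bromo member it is 13.7 kcal/mol: the two lie 5.0 kcal/mol apart, and the fluoro member has the lower barrier.

At B3LYP-D3(BJ)/def2-TZVP the calculation gives 11.5 kcal/mol for the fluoro member and 16.6 kcal/mol for the bromo member: the fluoro member has the lower barrier, by 5.1 kcal/mol.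

The barriers move by +2.8 kcal/mol for the fluoro member and by +2.9 kcal/mol for the bromo member between B3LYP-D3(BJ)/def2-SVP and B3LYP-D3(BJ)/def2-TZVP; with its sign, as the bromo member's barrier less the fluoro member's, the gap reads +5.0 kcal/mol and then +5.1 kcal/mol: a move of 0.1 kcal/mol.

With 461 pairs of 357 reactions of this class counted, 2.8 kcal/mol is the median size of a barrier's move and 0.4 kcal/mol that of a gap's; eight of ten gaps move by 0.8 kcal/mol or less; where the gap is called at B3LYP-D3(BJ)/def2-SVP, in 338 pairs, the order holds at B3LYP-D3(BJ)/def2-TZVP in 323, turns in none and is too close to call in 15; this pair is one of those counted.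

With a further pair of the class in view, take the gap at B3LYP-D3(BJ)/def2-SVP as the estimate of the gap at B3LYP-D3(BJ)/def2-TZVP, usually to within 0.8 kcal/mol; against a gap's 0.4 kcal/mol, a barrier's own median move is 2.8 kcal/mol: twice as much or more; how true either level is lies outside these numbers.

For this pair the gap's move is 0.1 kcal/mol: within the 0.8 kcal/mol that covers eight cases of ten; the order of the two holds, with the fluoro member the lower at B3LYP-D3(BJ)/def2-SVP as at B3LYP-D3(BJ)/def2-TZVP.

How often such an estimate holds was counted on some computed cases of the class; for further cases it may hold less often.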